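What the forecaster has in front of it is what we have on the whiteboard: the two structures, the list of bonds that change and the question being asked. What it lacks is every number of the calculation. So let us write the step out and read it the same way: `C[C:3]1=[CH:1][C:2](=O)[C@:5]1(C)C(F)(F)F>>C/[C:3]([CH:1]=[C:2]=O)=[C:5](/C)C(F)(F)F`

The left side is a four-membered ring with a carbonyl group in it. Going round that ring, C1 carries the one hydrogen and is double-bonded to C3, and C3 carries a methyl group. C2 is the carbonyl carbon, and C5 carries a methyl group and a trifluoromethyl group. On the right side the ring is gone. C2-C5 breaks, C1-C3 drops to a single bond, and both C2-C1 and C3-C5 rise to double bonds, which leaves C2 in a cumulated unit with its oxygen. The step drawn here, read from left to right, is an electrocyclic ring opening of a cyclobutenone to a vinylketene.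

Now let us follow the forecaster's thinking. The forecaster reasoned that the carbonyl at C2 should let this ring open more readily than a hydrocarbon ring would. It expected the methyl group on C5 to swing inward and add some cost near the ketene arm. The forecaster thought the trifluoromethyl group would help the breaking bond less than a donor would. The forecaster judged that the barrier should come out a little above that of a simple dialkyl case. The forecaster reasoned that the energy would be released gradually and that the transition state should sit roughly midway between the two ends. The forecaster guessed one figure for the barrier and another for the stretched C2-C5 distance.

Now we turn to the calculation, and we fix the convention for the energies on the board: barriers are counted from the minimum at the reactant end of the path; unless something else is named they are given in free energy (low modes after Grimme, 1 atm), in the gas phase, at ωB97M-V/def2-TZVP//B3LYP-D3(BJ)/def2-SVP. The path has a single stage. Its saddle point carries a single imaginary frequency of 430i cm-1. For the height of the climb, the calculation gives a 29.5 kcal/mol barrier in free energy (low modes after Grimme, 1 atm) above the minimum at the reactant end of the path at ωB97M-V/def2-TZVP//B3LYP-D3(BJ)/def2-SVP in the gas phase. The blind forecast of 28.0 kcal/mol for the barrier in free energy (low modes after Grimme, 1 atm) above the minimum at the reactant end of the path at ωB97M-V/def2-TZVP//B3LYP-D3(BJ)/def2-SVP in the gas phase came out 1.5 kcal/mol too low, which counts as a hit. Between the two ends of the step we write down a reaction energy of 3.4 kcal/mol in free energy (low modes after Grimme, 1 atm) between the minima at the two ends of the path at ωB97M-V/def2-TZVP//B3LYP-D3(BJ)/def2-SVP in the gas phase.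

Let us go back to the ring and the bond that breaks. The optimised structures have C2-C5 at 1.58 Å at the reactant end of the path and C2-C5 at 2.17 Å at the transition state. The forecast of 2.10 Å for C2-C5 came out 0.07 Å too short, which counts as a hit.

To talk about the electrons at the two ends of that bond, we need the scale: charges are IAO charges and bond orders are Wiberg bond orders in the IAO basis, at B3LYP-D3(BJ)/def2-SVP. The carbonyl end of the bond carries 0.37 e on C2 at the reactant end of the path and 0.42 e on C2 at the transition state. At the other end we find -0.07 e on C5 at the reactant end of the path and -0.15 e on C5 at the transition state.

How far have the bonds come at the saddle point? For the ring bond the calculation has a bond order of 0.36 for C2-C5, and C2-C5 has made 63% of its change in bond order. The remaining three bonds on our list stand at a bond order of 1.35 for C2-C1, a bond order of 1.28 for C3-C5 and a bond order of 1.38 for C1-C3. The blind forecast that the transition state would be central does not hold: the saddle point is late.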